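`CC(=O)Oc1cccc(-[n:1]2[n:8][c:2](C)[o:4][c:6]2=O)c1`

As drawn, the ring of the reactant carries an aryl group on N1, a methyl group on C2 and an exocyclic carbonyl oxygen on C6: `CC(=O)Oc1cccc(-[n:1]2[n:8][c:2](C)[o:4][c:6]2=O)c1>>CC(=O)Oc1cccc([N-:1][N+:8]#[C:2]C)c1.O=[C:6]=[O:4]`. The step drawn here, read from left to right, is a loss of carbon dioxide from a 1,3,4-oxadiazol-2(3H)-one to a nitrile imine.

The reactant is a five-membered ring that runs N1, N8, C2, O4, C6 and closes through the bond from C6 to N1. Its two nitrogen atoms are neighbours, and the ring oxygen O4 stands between C2 and C6. C6 is therefore a carbonyl carbon with three partners: N1, O4 and the exocyclic oxygen. The aryl group is a benzene ring with an acetyloxy ester group meta to the carbon bonded to N1.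

Two ring bonds break, C2-O4 and N1-C6, and they share no atom. Their loss divides the ring into a chain of three atoms, C2, N8 and N1, and a unit of two ring atoms, O4 and C6. In the carbon dioxide, C6-O4 rises to a double bond, and C6 has two oxygen partners. In the nitrile imine, C2-N8 is drawn as a triple bond, and C2 has the methyl carbon and N8 as its two partners. N8 bears a formal positive charge. N1 bears a formal negative charge and has two partners, N8 and the aryl carbon. The reactant is drawn with no formal charges.

Each barrier stands above the reactant at its lowest located minimum; barriers are told in electronic energy, at B3LYP-D3(BJ)/def2-SVP; the geometries are those optimised in the gas phase, and a solvent model enters by single-point energies on them. In the gas phase this step's barrier is 53.3 kcal/mol; in a conductor-like polarizable continuum model of toluene it is 51.3 kcal/mol: a change of -2.0 kcal/mol. With 111 steps of this class counted, eight of ten shifts lie from -2.8 kcal/mol to -1.4 kcal/mol, around a median of -2.1 kcal/mol; this step, itself counted, lies within that span. For a further step that belongs to this class, take 2.1 kcal/mol off its barrier in the gas phase to estimate the one in the conductor-like model of toluene; the margin on that is 0.7 kcal/mol (so far does the span reach from its median); the margin tells how well the one medium's barrier can stand in for the other's, nothing on the continuum model's accuracy. Worked through for this step, 53.3 kcal/mol less 2.1 kcal/mol equals 51.2 kcal/mol, while the conductor-like model of toluene gives 51.3 kcal/mol, so that 0.1 kcal/mol lies between the two, inside the margin; the barrier in the gas phase, left as it is, lies 2.0 kcal/mol from the value computed in the conductor-like model of toluene.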